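I start from the drawn reaction, `CO[CH:3]=[C:7]=O.CC(C)[C:1](C)=[C:5]=O>>CO[C@H:3]1[C:7](=O)[C@@:1](C)(C(C)C)[C:5]1=O`. C3 carries a methoxy group and one hydrogen, and it is double-bonded to C7, which also holds a doubly bonded oxygen. In the other molecule, C1 carries a methyl group and an isopropyl group, and it is double-bonded to C5, again with a doubly bonded oxygen on the end. As drawn, from left to right, this step is a [2+2] cycloaddition of two ketenes to a cyclobutane-1,3-dione. C3-C5 and C7-C1 are the new bonds. C3-C7 drops to a single bond, and C1-C5 drops to a single bond. The product has a four-membered ring in which C3, with its methoxy group, and C1, with its methyl and isopropyl groups, are each bonded to the same two carbonyl carbons, C5 and C7.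

The saddle point and the minima on both sides were optimised at B3LYP-D3(BJ)/def2-SVP, and every other level here is a single point on those structures. How high is the barrier at that level? How far does the number differ at the others, and what is the reaction energy at each?

Barriers are counted from the separated molecules; unless something else is named they are given in electronic energy, in the gas phase, at B3LYP-D3(BJ)/def2-SVP. The step has a barrier of 12.2 kcal/mol in electronic energy above the separated molecules at B3LYP-D3(BJ)/def2-SVP in the gas phase. For the reaction as a whole the calculation gives a -37.0 kcal/mol reaction energy in electronic energy between the separate, relaxed molecules of the two sides at B3LYP-D3(BJ)/def2-SVP in the gas phase.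

Now comes the same basis set with the dispersion term left off. That single point carries a barrier of 19.4 kcal/mol in electronic energy above the separated molecules at B3LYP/def2-SVP//B3LYP-D3(BJ)/def2-SVP in the gas phase. The computed figure for the reaction is a -28.2 kcal/mol reaction energy in electronic energy between the separate, relaxed molecules of the two sides at B3LYP/def2-SVP//B3LYP-D3(BJ)/def2-SVP in the gas phase. At B3LYP-D3(BJ)/def2-SVP, in electronic energy, the D3(BJ) dispersion term lowers the barrier, counted from the separated molecules, by 7.2 kcal/mol.

A second basis set comes in twice, once with the dispersion term off and once with it on. With the term off, the step shows a barrier of 18.7 kcal/mol in electronic energy above the separated molecules at B3LYP/6-31G(d)//B3LYP-D3(BJ)/def2-SVP in the gas phase. The reaction then comes to a -29.3 kcal/mol reaction energy in electronic energy between the separate, relaxed molecules of the two sides at B3LYP/6-31G(d)//B3LYP-D3(BJ)/def2-SVP in the gas phase. In electronic energy in the gas phase, the change from B3LYP-D3(BJ)/def2-SVP to B3LYP/6-31G(d)//B3LYP-D3(BJ)/def2-SVP raises the barrier, counted from the separated molecules, by 6.5 kcal/mol. With the term on, the step shows a barrier of 11.4 kcal/mol in electronic energy above the separated molecules at B3LYP-D3(BJ)/6-31G(d)//B3LYP-D3(BJ)/def2-SVP in the gas phase. The reaction comes to a -38.1 kcal/mol reaction energy in electronic energy between the separate, relaxed molecules of the two sides at B3LYP-D3(BJ)/6-31G(d)//B3LYP-D3(BJ)/def2-SVP in the gas phase. In electronic energy in the gas phase, the change from B3LYP-D3(BJ)/def2-SVP to B3LYP-D3(BJ)/6-31G(d)//B3LYP-D3(BJ)/def2-SVP moves the barrier, counted from the separated molecules, by 0.7 kcal/mol, which counts as about the same.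

Two further levels remain, on the same structures. The next of them assigns the step a barrier of 13.0 kcal/mol in electronic energy above the separated molecules at PBE0-D3(BJ)/def2-TZVP//B3LYP-D3(BJ)/def2-SVP in the gas phase. For the reaction it has a -38.5 kcal/mol reaction energy in electronic energy between the separate, relaxed molecules of the two sides at PBE0-D3(BJ)/def2-TZVP//B3LYP-D3(BJ)/def2-SVP in the gas phase. In electronic energy in the gas phase, the change from B3LYP-D3(BJ)/def2-SVP to PBE0-D3(BJ)/def2-TZVP//B3LYP-D3(BJ)/def2-SVP moves the barrier, counted from the separated molecules, by 0.8 kcal/mol, which counts as about the same. The remaining one assigns the step a barrier of 18.5 kcal/mol in electronic energy above the separated molecules at ωB97X-D/6-311+G(d,p)//B3LYP-D3(BJ)/def2-SVP in the gas phase. Its entry for the reaction is a -39.1 kcal/mol reaction energy in electronic energy between the separate, relaxed molecules of the two sides at ωB97X-D/6-311+G(d,p)//B3LYP-D3(BJ)/def2-SVP in the gas phase. In electronic energy in the gas phase, the change from B3LYP-D3(BJ)/def2-SVP to ωB97X-D/6-311+G(d,p)//B3LYP-D3(BJ)/def2-SVP raises the barrier, counted from the separated molecules, by 6.3 kcal/mol.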